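`FC(F)(F)c1ccc([N:4]=[N+:7]=[N-:9])cc1.CO/[CH:1]=[CH:8]/C>>CO[C@@H:1]1[N:4](c2ccc(C(F)(F)F)cc2)[N:7]=[N:9][C@H:8]1C`

`C[Si](C)(C)[N:4]=[N+:7]=[N-:9].CO/[CH:1]=[CH:8]/C>>CO[C@H:1]1[N:4]([Si](C)(C)C)[N:7]=[N:9][C@@H:8]1C`

Taken from left to right as drawn, the one reaction is a 1,3-dipolar cycloaddition of an azide to an alkene and so is the other.

Same in both: the left-hand side holds the alkene, with a methoxy group on C1 and a methyl group on C8, and an azide chain N4, N7, N9, drawn with the substituent on N4, a formal plus on N7 and a formal minus on N9. Also the same: the right-hand side is one molecule, a ring of five atoms running C1, N4, N7, N9, C8 and back to C1, and the formal charges are gone. Two bonds are new there, N4-C1 and N9-C8. Every atom pair bonded on the left stays bonded on the right, so the losses are in bond order alone: C1-C8 drops to a single bond, and N4-N7 drops to a single bond.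

The one group that changes is the substituent on N4. In the 4-(trifluoromethyl)phenyl member it is a benzene ring joined to N4 through one ring carbon, with the trifluoromethyl group on the opposite ring carbon. In the trimethylsilyl member it is a silicon atom joined to N4 and bearing three methyl groups. On the left-hand side the group stands directly on N4, the end of the azide chain that is joined to C1 on the right-hand side, so it sits on an atom whose bonds change. On the right-hand side it stands on that same N4, now a ring nitrogen between C1 and N7. The benzene ring stands between the trifluoromethyl group and N4.

Structures are not part of the comparison: reactants and products are those of B3LYP-D3(BJ)/def2-SVP, and so are the harmonic frequencies; lower means further towards the negative; at 1.0 kcal/mol or less apart, two reaction energies are too close to call; right-hand side less left-hand side, taken between the separate, relaxed molecules of the two sides: that is either member's reaction energy; the reaction energies compared come from the single level B3LYP-D3(BJ)/def2-SVP, for the gas phase; in the free energies the temperature is 298.15 K and each molecule is an ideal gas at 1 atm; two molecules end as one in both reactions: translation and rotation are given up for vibration, a loss of entropy that the free energy counts and the electronic energy does not.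

In electronic energy, -30.7 kcal/mol is computed as the reaction energy of the 4-(trifluoromethyl)phenyl member, -24.2 kcal/mol as that of the trimethylsilyl member; the two differ by 6.5 kcal/mol, with the 4-(trifluoromethyl)phenyl member the lower.

The reaction energies in free energy are -13.0 kcal/mol (the 4-(trifluoromethyl)phenyl member) and -6.2 kcal/mol (the trimethylsilyl member): the 4-(trifluoromethyl)phenyl member is lower in reaction energy by 6.8 kcal/mol.

On paper, the trimethylsilyl member's reaction forwards and the 4-(trifluoromethyl)phenyl member's backwards add up to an exchange, whose energy is the trimethylsilyl member's reaction energy less the 4-(trifluoromethyl)phenyl member's.

Between electronic energy and free energy the shifts in reaction energy are +17.7 kcal/mol for the 4-(trifluoromethyl)phenyl member, +18.0 kcal/mol for the trimethylsilyl member: the difference goes from +6.5 kcal/mol to +6.8 kcal/mol, a change of 0.3 kcal/mol.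

Within the class (490 counted pairs from 505 reactions), a pair's difference changes by a median of 0.4 kcal/mol, against 17.6 kcal/mol for a reaction energy alone, both as sizes; in eight pairs out of ten the change is 0.7 kcal/mol or less; for the 350 pairs that can be ranked in electronic energy, the ranking in free energy is the same in 320, reversed in 1 and too close to call in 29; this pair was itself counted.

For a pair of the class that was not counted, estimate the difference in free energy by the one in electronic energy; eight times out of ten the two lie within 0.7 kcal/mol; the lower member stays the lower in 320 of 350 pairs that can be ranked; one reaction energy alone shifts by 17.6 kcal/mol in the median, at least double the 0.4 kcal/mol of a difference; what is measured is the change of the kind of energy, not the error of the harmonic treatment.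

Carried over unchanged, this pair's difference would be off by 0.3 kcal/mol, within the 0.7 kcal/mol allowed; in electronic energy as in free energy, the lower reaction energy belongs to the 4-(trifluoromethyl)phenyl member.

How often such an estimate holds was counted on some computed cases of the class; for further cases it may hold less often.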